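`CC(C)(C)[S@:1](=[O:4])[S:7][CH2:3]c1cc(F)cc(F)c1>>CC(C)(C)[S:1][OH:4].Fc1cc(F)cc([CH:3]=[S:7])c1`

`CC(C)(C)[S@@:1](=[O:4])[S:7][CH2:3]C1CC1>>CC(C)(C)[S:1][OH:4].C1CC1[CH:3]=[S:7]`

The pair shown is made of two reactions of a single class: each time, from left to right as drawn, a syn elimination of a thiosulfinate over five centres, giving a thiocarbonyl compound and a sulfenic acid.

Both reactions share one set of reacting atoms. Each left-hand side is a single molecule: S1 carries a tert-butyl group, a doubly bonded O4 and S7, and S7 is joined to the carbon C3, which bears H3. Each right-hand side is two separate molecules. One of them is the same in the 3,5-difluorophenyl member and the cyclopropyl member: the tert-butyl group stands on S1, S1 is bound to O4, and O4 is bound to the former H3. The other holds C3 doubly bonded to S7. Between the two sides, one bond is new, H3-O4, and two are gone, H3-C3 and S7-S1. C3-S7 rises to a double bond, and S1-O4 drops to a single bond. The one group that is changed is the group on C3: a 3,5-difluorophenyl ring in the 3,5-difluorophenyl member, a cyclopropyl ring in the cyclopropyl member. On the left-hand side this group is bonded directly to C3, an atom whose bonds change. On the right-hand side it stands on the same atom, in the molecule that holds S7. The two fluorine atoms of the 3,5-difluorophenyl member lie further off, on the ring.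

Lower means further towards the negative; at 1.0 kcal/mol or less apart, two reaction energies are too close to call; both reaction energies are defined alike: the difference between the separate, relaxed molecules of the two sides, with the left-hand side subtracted; the four reaction energies are electronic energies, computed for the gas phase; the same structures, those optimised at B3LYP-D3(BJ)/def2-SVP, are used at both levels.

At B3LYP-D3(BJ)/def2-SVP the 3,5-difluorophenyl member shows a reaction energy of 15.4 kcal/mol, the cyclopropyl member one of 16.1 kcal/mol; neither is named as the lower, since 0.7 kcal/mol is too close to call.

The 3,5-difluorophenyl member has a reaction energy of 19.6 kcal/mol at ωB97M-V/def2-TZVP, the cyclopropyl member one of 18.5 kcal/mol, so that the cyclopropyl member lies 1.1 kcal/mol lower.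

Subtracting the 3,5-difluorophenyl member's reaction energy from the cyclopropyl member's gives the energy of a formal exchange: the cyclopropyl member's reaction forwards, the 3,5-difluorophenyl member's backwards.

On going from B3LYP-D3(BJ)/def2-SVP to ωB97M-V/def2-TZVP the reaction energy of the 3,5-difluorophenyl member shifts by +4.2 kcal/mol, the one of the cyclopropyl member by +2.4 kcal/mol: the difference goes from +0.7 kcal/mol to -1.1 kcal/mol, a change of 1.8 kcal/mol.

For 82 counted pairs from 64 reactions of the class, one reaction energy shifts by 4.4 kcal/mol and a pair's difference by 1.2 kcal/mol (median sizes); in eight pairs out of ten the difference changes by 1.9 kcal/mol at most; a lower member is named at B3LYP-D3(BJ)/def2-SVP in 65 pairs; at ωB97M-V/def2-TZVP that member stays lower in 53, gives way in none, and the call is too close in 12; the pairs counted for the class include this pair.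

On a further pair from this class, take the difference as it stands at B3LYP-D3(BJ)/def2-SVP and use that value at ωB97M-V/def2-TZVP: eight pairs out of ten stay within 1.9 kcal/mol; of the 65 ranked pairs the ranking survives in 53; one reaction energy alone shifts by 4.4 kcal/mol in the median, at least double the 1.2 kcal/mol of a difference; whether either level is right in itself, these counts do not say.

In this pair the difference changes by 1.8 kcal/mol, within the rule's 1.9 kcal/mol; at B3LYP-D3(BJ)/def2-SVP no lower member can be named, while at ωB97M-V/def2-TZVP the cyclopropyl member lies lower.

How often such an estimate holds was counted on some computed cases of the class; for further cases it may hold less often.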